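Start with what sits on the reacting atoms in `c1cc[c:6]([O:4][C:7](c2ccncc2)=[S:8])cc1>>c1cc[c:6]([S:8][C:7](c2ccncc2)=[O:4])cc1`: C6 is a carbon of an unsubstituted phenyl ring, O4 links that ring to C7, and C7 carries S8 by a double bond and a pyridine ring by a single bond. As drawn, from left to right, this step is a 1,3 shift of an aryl group from oxygen to sulfur in O-aryl thiono compounds.

The bond from C7 goes to the pyridine carbon straight across the ring from the ring nitrogen, and this nitrogen bears no group and no formal charge. Both rings are six-membered. The two ring carbons next to C6 each carry a hydrogen, which leaves C6 with open ring positions on both sides. In the reactant, O4 has two neighbours, C6 and C7, while S8 has C7 as its one neighbour and is the bare end of the chain C6, O4, C7, S8. The three atoms O4, C7 and S8 form the stretch across which the phenyl ring travels, from one end to the other.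

At the phenyl ring, the C6-O4 bond breaks and the C6-S8 bond forms. Inside the stretch, the O4-C7 bond rises to a double bond and the C7-S8 bond drops to a single bond. The product is a thioester: S8 now bears the phenyl ring and C7, and O4 is a carbonyl oxygen with C7 as its one neighbour.

Electronic energies in the gas phase, barriers from the reactant at its lowest located minimum; both levels on geometries from B3LYP-D3(BJ)/def2-SVP. This step's barrier is 42.6 kcal/mol at B3LYP-D3(BJ)/def2-SVP and 44.2 kcal/mol at ωB97M-V/def2-TZVP: it moves by +1.6 kcal/mol. The moves of 253 steps computed alike in its class have the median +1.6 kcal/mol; eight of ten moves range from +1.0 kcal/mol to +2.2 kcal/mol: this step lies inside that span. The class's median added to the barrier at B3LYP-D3(BJ)/def2-SVP estimates the barrier at ωB97M-V/def2-TZVP for a next step computed alike, 0.6 kcal/mol being the allowance: in the class itself that held for eight of ten or more of the steps. This step itself: 42.6 kcal/mol at B3LYP-D3(BJ)/def2-SVP against 44.2 kcal/mol at ωB97M-V/def2-TZVP, 1.6 kcal/mol apart; with the median added 44.2 kcal/mol, 0.0 kcal/mol apart: within the allowance. This step is itself among the 253 steps counted.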